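The bonds to be made and broken stand in the drawn reaction `c1ccc(O[C:9](=[CH2:1])[CH2:5][N:3]=[N+:7]=[N-:2])cc1>>c1ccc(O[C:9]([CH2:1][N:2]=[N+:7]=[N-:3])=[CH2:5])cc1`: N2-C1 is made and N3-C5 is broken.

The step drawn here, read from left to right, is a [3,3]-sigmatropic shift of an allylic azide (Winstein rearrangement). The molecules on the two sides of this step are the same, though atoms have changed places: the step is degenerate.

What is the molecule on the left? It carries a phenoxy group on C9, joined through the ether oxygen. C9 has a double bond to the methylene carbon C1 and a single bond to the methylene carbon C5. C5 holds the azide group through N3; along that chain N7 bears a formal positive charge and the end atom N2 a formal negative charge.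

What becomes of the carbon chain? C9-C1 drops to a single bond, and C5-C9 rises to a double bond.

What does the molecule on the right hold at C1? It holds the azide group, bonded through N2, the atom that was the group's free end on the left. In this molecule N7 bears the formal positive charge, and the end atom N3 bears the formal negative charge.

Each barrier stands above the reactant at its lowest located minimum; the structures are the gas-phase ones throughout, and a solvent model is laid on them in single-point calculations; the level is B3LYP-D3(BJ)/def2-SVP throughout, and the kind of energy is electronic. For this step the calculation gives a barrier of 27.3 kcal/mol in the gas phase and of 26.7 kcal/mol in a conductor-like polarizable continuum model of toluene; that makes a shift of -0.6 kcal/mol. In the class as counted, 140 steps, the shifts centre on a median of -0.9 kcal/mol, with eight of ten inside -1.4 kcal/mol to -0.4 kcal/mol; this step, itself counted, lies within that span. Turning to a further step of this class, take 0.9 kcal/mol off the value in the gas phase, and the result estimates that step's barrier in the conductor-like model of toluene; the margin on that is 0.5 kcal/mol (so far does the span reach from its median); such a margin leaves the continuum model's own error aside; at 0.5 kcal/mol the margin is over half of the median's 0.9 kcal/mol: the rule says which way the barrier shifts rather than how far. With this step's own numbers the rule reads 27.3 kcal/mol less 0.9 kcal/mol, or 26.4 kcal/mol, beside 26.7 kcal/mol computed in the conductor-like model of toluene, so that 0.3 kcal/mol lies between the two, inside the margin; with nothing taken off the gap would be 0.6 kcal/mol.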